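`C[N+:7]([C-:4](c1cc(F)cc(F)c1)[CH:8]=[CH2:6])=[CH2:1]>>C[N:7]1[C:4](c2cc(F)cc(F)c2)=[CH:8][CH2:6][CH2:1]1`

`C[N+:7]([C-:4](c1ccccc1F)[CH:8]=[CH2:6])=[CH2:1]>>C[N:7]1[C:4](c2ccccc2F)=[CH:8][CH2:6][CH2:1]1`

The pair shown is made of two reactions of a single class: from left to right as drawn, a 1,5-electrocyclisation of a C-vinyl azomethine ylide each time.

The single change between the two reactions is the group on C4: a 3,5-difluorophenyl group in the 3,5-difluorophenyl member, a 2-fluorophenyl group in the 2-fluorophenyl member. In each member the left-hand side is an open chain. C1 is a methylene end doubly bonded to N7, which bears a methyl group and a formal positive charge. N7 is joined to C4, which bears a formal negative charge; C4 is joined to C8, and C8 is doubly bonded to the methylene end C6. The right-hand side is a neutral five-membered ring of N7, C4, C8, C6 and C1. Its new bond is C1-C6, which closes the ring. The double bonds N7-C1 and C8-C6 are gone: each drops to a single bond. C4-C8 rises to a double bond. On both sides the aryl group stands directly on C4, an atom whose bonds change. The fluorine atoms stand further off on that aryl group: in the 2-fluorophenyl member one, on a ring carbon next to the carbon attached to C4; in the 3,5-difluorophenyl member two, each one ring position beyond such a carbon.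

A difference of 1.0 kcal/mol or less is too close to call; above that, the lower reaction energy is the more negative or less positive one; what is compared throughout is the electronic reaction energy at B3LYP-D3(BJ)/def2-SVP; one definition serves both members: right-hand side less left-hand side, taken between the reactant and the product, each at its lowest located minimum; the structures of reactants and products were optimised once, in the gas phase, and both media use them. In the gas phase, -38.1 kcal/mol is computed as the reaction energy of the 3,5-difluorophenyl member, -36.6 kcal/mol as that of the 2-fluorophenyl member; the two differ by 1.5 kcal/mol, with the 3,5-difluorophenyl member the lower. For the reaction energy in a conductor-like polarizable continuum model of toluene the calculation returns -37.1 kcal/mol for the 3,5-difluorophenyl member and -36.1 kcal/mol for the 2-fluorophenyl member; with a difference of 1.0 kcal/mol no lower member is named. Subtracting the 3,5-difluorophenyl member's reaction energy from the 2-fluorophenyl member's gives the energy of a formal exchange: the 2-fluorophenyl member's reaction forwards, the 3,5-difluorophenyl member's backwards. The step from the gas phase to the conductor-like model of toluene changes the reaction energy of the 3,5-difluorophenyl member by +1.0 kcal/mol and that of the 2-fluorophenyl member by +0.5 kcal/mol; the difference between the two changes by 0.5 kcal/mol, from +1.5 kcal/mol to +1.0 kcal/mol. For 122 pairs from 78 reactions of the class, the median shift of a reaction energy is 0.9 kcal/mol in size, the median change of a difference 0.4 kcal/mol; eight in ten differences change by 0.7 kcal/mol or less; a lower member can be named in the gas phase in 107 pairs: in the conductor-like model of toluene the same member is lower in 100, the other in none, and the call is too close in 7; this pair was itself counted. For one more pair from the class, no correction is applied: the difference in the gas phase is taken over in the conductor-like model of toluene, and eight times out of ten that misses by 0.7 kcal/mol or less; in 100 of the 107 ranked pairs the lower member stays the same; single reaction energies are shifted at least twice as much, 0.9 kcal/mol against 0.4 kcal/mol in the median; whether the continuum model is right in itself, these counts do not say. Held against that rule, this pair's difference changes by 0.5 kcal/mol, within the rule's 0.7 kcal/mol; the ranking that can be given in the gas phase, with the 3,5-difluorophenyl member lower, is too close to call in the conductor-like model of toluene.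

How often such an estimate holds was counted on some computed cases of the class; for further cases it may hold less often.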